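`C[C:1]1([CH2:8]C)[C:3](=O)[C:9]1=O`

Two bonds have to break and one has to form: C8-C1 breaks, C9-C3 breaks, and C8-C9 forms. The reactant `C[C:1]1([CH2:8]C)[C:3](=O)[C:9]1=O` is a three-membered ring made of C1, C3 and C9. C3 and C9 are both carbonyl carbons, bonded to each other, and C1 is a quaternary carbon that carries a methyl group and an ethyl group, whose methylene carbon is C8. In the product `C[C:1](=[C:3]=O)[C:9](=O)[CH2:8]C` the ring is gone. C8 is bonded to C9, so the ethyl group has been handed from C1 to the neighbouring carbonyl carbon, which is now a ketone. C3 keeps its oxygen and its bond to C1, and C1-C3 rises to a double bond, which makes a ketene unit out of C1, C3 and that oxygen. C1, C3, C9 and C8 are the four reacting atoms, and at the saddle point they form a ring of four.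

The drawn structures leave several things open. How long are the two breaking bonds at the saddle point, and how near has C8 come to C9? Does the opening of the ring share the saddle point evenly with the shift of the ethyl group, or does one of the two events carry it?

On the geometry, the calculation gives C8-C1 at 2.43 Å and C9-C3 at 1.57 Å and C8-C9 at 2.32 Å at the transition state. The methylene carbon thus stands between its old and its new partner, while the two carbonyl carbons remain at bonding distance.

Distances alone do not tell how much bonding remains, and for that a definition is needed: the charges are IAO charges and the bond orders are of Wiberg's kind, in the IAO basis, at B3LYP-D3(BJ)/def2-SVP on the data set's geometries. For the two breaking bonds the calculation finds that the bond order of C8-C1 at the transition state, 0.29, is smaller than that of C9-C3, 0.75. In terms of each bond's share of its own change, C8-C1 has made 70% of its change in bond order at the transition state, and C9-C3 has made 22% of its change in bond order. The comparison of the two is explicit: at the transition state, C9-C3 is less advanced than C8-C1. For the new bond, C8-C9 has made 17% of its change in bond order at the transition state, and C8-C1 is further along than C8-C9 at the transition state. The bond that becomes the ketene double bond shows a bond order of 1.11 for C1-C3 at the transition state. Does the detached methylene carbon carry charge? The calculation puts -0.16 e on C8 and 0.28 e on C9.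

Which side does the saddle point look like? Here on average the three forming and breaking bonds stand at 36% of their change in bond order, and this is an early transition state.

The energies come next, and their convention must be fixed: what follows is electronic energy at B3LYP-D3/TZVP in the gas phase wherever nothing else is named, with each barrier counted from the reactant as the data set optimised it on its own. Bond orders and charges are ours, at B3LYP-D3(BJ)/def2-SVP on the geometries of the RGD1 data set; the energies are that set's own, at B3LYP-D3/TZVP; the set assigned the saddle point to this reaction with a trained classifier, and it reports no path followed from it at a DFT level. The data set lists this step in the opposite direction: the side told here as the reactant is the one that it lists as the product, and the barrier told here is counted from the data set's own energies of the saddle point and of that side.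

How high is the barrier for loosening the ethyl group from C1? The calculation gives a 44.9 kcal/mol barrier in electronic energy at B3LYP-D3/TZVP in the gas phase (above the reactant as the data set optimised it on its own). How do the two sides compare? The opening of the ring to the acyl ketene comes with a -49.1 kcal/mol reaction energy in electronic energy at B3LYP-D3/TZVP in the gas phase (between the molecules of the two sides, each as the data set optimised it on its own). For the way back the calculation gives a 93.9 kcal/mol reverse barrier in electronic energy at B3LYP-D3/TZVP in the gas phase (above the product as the data set optimised it on its own).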